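Let us put the step on the board, colleagues, and look at it for a while: `c12c(CCC[C@H]2n2c3c(nc2Br)[c:9]([O-:3])nc(n3)N)ccc(c1)OC.C[CH2:5][Br:8]>>C1CCc2c([C@@H]1n1c(nc3[c:9]([O:3][CH2:5]C)nc(N)nc31)Br)cc(cc2)OC.[Br-:8]`.

The forecaster pictured O3 attacking C5 from the back. It expected bromide to leave from C5 along a nearly straight line. The forecaster reasoned that the two partners would be held together by the attraction between charge and dipole. It reasoned that part of this attraction would be lost at the transition state as the charge spread over oxygen and bromine. The forecaster judged O3 to be a fairly weak nucleophile. It reasoned that the charge on oxygen would be spread into the two rings. The forecaster argued that the ring bromine would withdraw further. It thought that the methyl group on C5 would add hindrance at the back side. The forecaster concluded that the barrier would be higher than for a simple alkoxide. It inferred that a weak and stabilised nucleophile would give a somewhat late transition state. The forecaster expected the carbon-bromine bond to be stretched with the leaving group well advanced. It expected the forming carbon-oxygen bond to be long at that point.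

Back to the drawing. The drawing shows a displacement of halide from an alkyl halide by an aryloxide. In the reactants O3 carries the negative charge and is bonded to C9 of the ring system. C5 is the methylene carbon of the ethyl group and carries Br8. We call the anion the substrate and the other partner the bromoethane. Two bonds are in play: O3-C5 forms and C5-Br8 breaks.

Now we turn to the numbers. Behind both energies and geometries stands a neural network potential, OrbMol v2. Barriers start from the partners' complex, in gas-phase free energy (low modes after Grimme, 298 K, 1 atm), unless noted.

How high is the climb for these two bonds? The computation finds a 17.2 kcal/mol barrier. The blind guess of 19.0 kcal/mol for the barrier lies 1.8 kcal/mol over the calculated value. One starting conformer stands behind the barrier.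

What does the saddle point look like? Its optimised geometry shows an angle O3-C5-Br8 of 168° at the transition state. Charges and Wiberg bond orders stem from GFN2-xTB. With that meaning in hand, we write down an O3-C5 bond order of 0.30 in the transition state beside a C5-Br8 bond order of 0.52. On the ring side of the oxygen the board shows a C9-O3 bond order of 1.44.

Now the two partners: the substrate has given up charge at the transition state, and the bromoethane has taken up charge at the saddle point.

Last come the lengths, one bond at a time. For the new bond we have O3-C5 measuring 1.47 Å in the path's last minimum. Next on the board comes O3-C5 measuring 2.05 Å in the transition structure. The guess of 2.00 Å for O3-C5 is 0.05 Å shorter than the calculated value. For the bond to bromine we have C5-Br8 measuring 1.98 Å at the path's start. Next to that number we write C5-Br8 measuring 2.47 Å at the transition state. The forecast of 2.42 Å for C5-Br8 is 0.05 Å shorter than the calculated value. The potential mimics ωB97M-V/def2-TZVPD.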